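`CC[B:2](CC)[C@H:6]1[CH:4]=[CH:7][CH:5]=[C:8]1C#N`

Notes to self on this shift. C6 is the ring carbon that carries boron, B2, along with one hydrogen. B2 bears two ethyl groups. C8 is bonded to C6 and carries the cyano group. C4 is the other ring neighbour of C6 and carries only hydrogen. The drawn reaction: `CC[B:2](CC)[C@H:6]1[CH:4]=[CH:7][CH:5]=[C:8]1C#N>>CC[B:2](CC)[C@@H:4]1[CH:6]=[C:8](C#N)[CH:5]=[CH:7]1`.

The step drawn here, read from left to right, is a [1,5]-sigmatropic shift of a boryl group around a cyclopentadiene ring.

B2-C6 breaks and B2-C4 forms. C6-C8 rises to a double bond and C7-C5 rises to a double bond. C4-C7 drops to a single bond and C5-C8 drops to a single bond.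

The forecaster reasoned that the empty p orbital on boron would accept electron density from the diene while the old bond was loosening. The ethyl groups were expected to raise the barrier slightly by donating into that orbital. One would expect an easy shift with a barrier beneath that of a comparable carbon or hydrogen shift. The forecaster judged that the cyano group would decide the reaction energy. It reasoned that this group would sit at the end of the conjugated diene in the reactant and at an internal position in the product. The forecaster thought the internal position a little less favourable. The product was expected to lie above the reactant, and the step should be close to thermoneutral.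

Now for numbers: what follows is electronic energy at ωB97M-V/def2-TZVP on geometries from B3LYP-D3(BJ)/def2-SVP in the gas phase, with each barrier counted from the reactant at its lowest located minimum, wherever nothing else is named. The calculation gives a 6.1 kcal/mol barrier at ωB97M-V/def2-TZVP//B3LYP-D3(BJ)/def2-SVP in the gas phase, in electronic energy, above the reactant at its lowest located minimum. Turning to the height of the climb: the blind forecast of 14.0 kcal/mol for the barrier in electronic energy above the reactant at its lowest located minimum at ωB97M-V/def2-TZVP//B3LYP-D3(BJ)/def2-SVP in the gas phase came out 7.9 kcal/mol too high.

Where does the count start? The reactant end of the path is a starting point of its own. From there the climb comes to a 5.3 kcal/mol barrier at ωB97M-V/def2-TZVP//B3LYP-D3(BJ)/def2-SVP in the gas phase, in electronic energy, above the minimum at the reactant end of the path.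

Next, the level of theory. Level after level on the same structures (the saddle point and the minima on both sides, from B3LYP-D3(BJ)/def2-SVP), the barrier in electronic energy above the reactant at its lowest located minimum in the gas phase reads 6.9 kcal/mol at B3LYP-D3(BJ)/def2-SVP, 7.9 kcal/mol at B3LYP-D3(BJ)/def2-TZVP, 7.3 kcal/mol at ωB97X-D/6-311+G(d,p), 6.3 kcal/mol at ωB97X-D/def2-SVP and 6.1 kcal/mol at ωB97M-V/def2-TZVP. Against the level of the geometries, in electronic energy in the gas phase, the change from B3LYP-D3(BJ)/def2-SVP to ωB97X-D/def2-SVP//B3LYP-D3(BJ)/def2-SVP moves the barrier, counted from the reactant at its lowest located minimum, by 0.6 kcal/mol: the two values count as about the same. Next, in electronic energy in the gas phase, the change from B3LYP-D3(BJ)/def2-SVP to ωB97X-D/6-311+G(d,p)//B3LYP-D3(BJ)/def2-SVP moves the barrier, counted from the reactant at its lowest located minimum, by 0.4 kcal/mol: the two values count as about the same. Then, in electronic energy in the gas phase, the change from B3LYP-D3(BJ)/def2-SVP to B3LYP-D3(BJ)/def2-TZVP//B3LYP-D3(BJ)/def2-SVP moves the barrier, counted from the reactant at its lowest located minimum, by 1.0 kcal/mol: the two values count as about the same.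

Continuum solvent comes last, with two models for each of two solvents. The barrier, counted from the reactant at its lowest located minimum, moves by 0.2 kcal/mol on the way from the gas phase into a conductor-like polarizable continuum model of toluene, at B3LYP-D3(BJ)/def2-SVP, in electronic energy: the two values count as about the same. Next, the barrier, counted from the reactant at its lowest located minimum, moves by 0.3 kcal/mol on the way from the gas phase into the SMD (solvation model based on density) continuum model of toluene, at B3LYP-D3(BJ)/def2-SVP, in electronic energy: the two values count as about the same. Moving to the other solvent, the barrier, counted from the reactant at its lowest located minimum, moves by 0.3 kcal/mol on the way from the gas phase into a conductor-like polarizable continuum model of acetonitrile, at B3LYP-D3(BJ)/def2-SVP, in electronic energy: the two values count as about the same. Finally, the barrier, counted from the reactant at its lowest located minimum, moves by 0.5 kcal/mol on the way from the gas phase into the SMD (solvation model based on density) continuum model of acetonitrile, at B3LYP-D3(BJ)/def2-SVP, in electronic energy: the two values count as about the same.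

Now where the step leads. The step shows a reaction energy of 1.7 kcal/mol at ωB97M-V/def2-TZVP//B3LYP-D3(BJ)/def2-SVP in the gas phase, in electronic energy, between the reactant and the product, each at its lowest located minimum. The path has a reaction energy of 1.3 kcal/mol at ωB97M-V/def2-TZVP//B3LYP-D3(BJ)/def2-SVP in the gas phase, in electronic energy, between the minima at the two ends of the path. The geometry optimisation yields a reaction energy of 2.3 kcal/mol at B3LYP-D3(BJ)/def2-SVP in the gas phase, in electronic energy, between the minima at the two ends of the path. The blind forecast of 1.5 kcal/mol for the reaction energy in electronic energy between the reactant and the product, each at its lowest located minimum at ωB97M-V/def2-TZVP//B3LYP-D3(BJ)/def2-SVP in the gas phase came out 0.2 kcal/mol too low, which counts as a hit.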